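How much does the barrier of `COC[C:1](=[S:8])[O:3][c:4]1ccccc1>>COC[C:1]([S:8][c:4]1ccccc1)=[O:3]` change from one level of theory to another?

Let us start with the bonds that have to change: C4-O3 breaks and C4-S8 forms. C4 is the ring carbon of the phenyl group, and the drawing shows it attached to O3 on the left and to S8 on the right. The six-membered ring itself stays as drawn on both sides. At the other end of the molecule, C1 keeps its methoxymethyl group and stays attached to both O3 and S8. What changes there is the drawn bonding: O3-C1 rises to a double bond, and C1-S8 drops to a single bond.

As drawn, from left to right, this step is a 1,3 shift of an aryl group from oxygen to sulfur in O-aryl thiono compounds.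

The saddle point and the minima on both sides were optimised at B3LYP-D3(BJ)/def2-SVP. Every other level in your answer is a single point on those geometries. That leaves three open questions. What does each other level do to the barrier? How high is the barrier at each level? And how do the two ends of the step compare in energy?

Before any numbers, a word on the convention: unless something else is named, an energy here is an electronic energy at B3LYP-D3(BJ)/def2-SVP in the gas phase and a barrier is counted from the reactant at its lowest located minimum.

Start with M06-2X/6-31G(d). Going from B3LYP-D3(BJ)/def2-SVP to M06-2X/6-31G(d)//B3LYP-D3(BJ)/def2-SVP, in electronic energy in the gas phase, raises the barrier, counted from the reactant at its lowest located minimum, by 5.9 kcal/mol.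

Two further levels share one functional and differ in basis set. Taking the first of these, going from B3LYP-D3(BJ)/def2-SVP to PBE0-D3(BJ)/def2-SVP//B3LYP-D3(BJ)/def2-SVP, in electronic energy in the gas phase, raises the barrier, counted from the reactant at its lowest located minimum, by 1.1 kcal/mol. For the second, going from B3LYP-D3(BJ)/def2-SVP to PBE0-D3(BJ)/def2-TZVP//B3LYP-D3(BJ)/def2-SVP, in electronic energy in the gas phase, lowers the barrier, counted from the reactant at its lowest located minimum, by 1.1 kcal/mol.

The remaining level is ωB97M-V/def2-TZVP. Going from B3LYP-D3(BJ)/def2-SVP to ωB97M-V/def2-TZVP//B3LYP-D3(BJ)/def2-SVP, in electronic energy in the gas phase, raises the barrier, counted from the reactant at its lowest located minimum, by 2.0 kcal/mol.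

Now for the barriers themselves, in the same order, with the geometry's own level at the head: on the geometries optimised at B3LYP-D3(BJ)/def2-SVP, the saddle point's and those of the minima on both sides, the barrier in electronic energy above the reactant at its lowest located minimum in the gas phase comes to 41.6 kcal/mol at B3LYP-D3(BJ)/def2-SVP, 47.5 kcal/mol at M06-2X/6-31G(d), 42.7 kcal/mol at PBE0-D3(BJ)/def2-SVP, 40.5 kcal/mol at PBE0-D3(BJ)/def2-TZVP and 43.6 kcal/mol at ωB97M-V/def2-TZVP.

That leaves the two ends of the step. The calculation places them apart by a reaction energy of -12.0 kcal/mol between the reactant and the product, each at its lowest located minimum, in electronic energy at B3LYP-D3(BJ)/def2-SVP in the gas phase. The next single point brings a reaction energy of -10.0 kcal/mol between the reactant and the product, each at its lowest located minimum, in electronic energy at M06-2X/6-31G(d)//B3LYP-D3(BJ)/def2-SVP in the gas phase. The pair that shares a functional comes next, with a reaction energy of -12.2 kcal/mol between the reactant and the product, each at its lowest located minimum, in electronic energy at PBE0-D3(BJ)/def2-SVP//B3LYP-D3(BJ)/def2-SVP in the gas phase and a reaction energy of -14.2 kcal/mol between the reactant and the product, each at its lowest located minimum, in electronic energy at PBE0-D3(BJ)/def2-TZVP//B3LYP-D3(BJ)/def2-SVP in the gas phase. The remaining single point closes your answer with a reaction energy of -13.0 kcal/mol between the reactant and the product, each at its lowest located minimum, in electronic energy at ωB97M-V/def2-TZVP//B3LYP-D3(BJ)/def2-SVP in the gas phase.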